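Notes to self on the addition of an amidine to an enol ether. What the forecaster could see: the two drawn reactants, the product, the list of bonds that change, the method and the medium. What it could not see: any energy, any length, any bond order from the calculation.

The structures, for orientation. Partner A is `[H]/[N:9]=[C:1](\C)[NH2:5]`, which bears C1, N5, H5 and N9, and partner B is `[CH2:3]=[C:6](C)OC`, which bears C3 and C6. The labelled reaction is `[H]/[N:9]=[C:1](\C)[NH2:5].CO[C:6](C)=[CH2:3]>>[H]/[N:5]=[C:1](\C)[NH:9][C:6](C)(OC)[CH3:3]`. Reading it off the drawing: H5 leaves N5 and ends up on C3, and N9 becomes attached to C6, the carbon that carries the methoxy group and a methyl group. Within the amidine, the double bond drawn at C1-N9 in the reactant is drawn at C1-N5 in the product. The reacting atoms H5, N5, C1, N9, C6 and C3 make up a ring of six atoms at the transition state.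

Now the forecast, in brief. The forecaster reasoned that the methoxy group lets C6 tolerate positive charge and that C3 would be the carbon to take the proton. It expected the hydrogen transfer to run ahead of the closing of the bond to nitrogen, so the new bond to H5 should already be tight at the transition state. The contact from N9 to C6 should still be long there, since the forecaster thought that the nitrogen would only come in once charge had built up on C6. For the barrier, the forecaster argued that shifting the amidine double bond should cost little. Against that, it reasoned that the proton would have to cross a tight cyclic arrangement and that the alkene pi bond would have to be given up with nothing around to stabilise a polarised transition state. The climb was expected to be costly on these grounds. The forecaster judged the overall bond exchange to be mildly energy-releasing, so the transition state should sit in the middle of the path.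

On to the calculation, geometry before energy. For the hydrogen in flight, the optimised saddle point has a C3-H5 distance of 1.36 Å at the transition state, and the forecast of 1.35 Å for C3-H5 was 0.01 Å too short, which counts as a hit. For comparison, the bond being given up shows an N5-H5 distance of 1.32 Å. The carbon-nitrogen contact comes out as a C6-N9 distance of 2.11 Å. The forecast of 2.05 Å for C6-N9 was 0.06 Å too short, which counts as a hit.

Conventions for the energy: the level is M06-2X/def2-TZVP//B3LYP-D3(BJ)/def2-SVP in the gas phase and the energies are given in electronic energy, unless something else is named; a barrier is counted from the separated molecules. The computed climb is a 32.3 kcal/mol barrier in electronic energy above the separated molecules at M06-2X/def2-TZVP//B3LYP-D3(BJ)/def2-SVP in the gas phase. On that number, the blind forecast of 30.0 kcal/mol for the barrier in electronic energy above the separated molecules at M06-2X/def2-TZVP//B3LYP-D3(BJ)/def2-SVP in the gas phase was 2.3 kcal/mol too low.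

Finally, where the saddle point lies along the path. A word on definitions: the bond orders are of Wiberg's kind, in the IAO basis and the charges are IAO charges, at B3LYP-D3(BJ)/def2-SVP. C3-H5 stands at 48% of its change in bond order at the transition state, and N5-H5 stands at 50% of its change in bond order. C6-N9 stands at 36% of its change in bond order. Across all of them, the three forming and breaking bonds have made 45% of their change in bond order on average. The blind forecast that the transition state would be central holds: this is a central transition state.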